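`C[C:1]#[N+:8][O-:9].COC[C:6]#[CH:5]>>COC[c:6]1[c:1](C)[n:8][o:9][cH:5]1`

`FC(F)(F)[C:1]#[N+:8][O-:9].COC[C:6]#[CH:5]>>COC[c:6]1[c:1](C(F)(F)F)[n:8][o:9][cH:5]1`

Read from left to right, both reactions drawn here are of one class: each is a 1,3-dipolar cycloaddition of a nitrile oxide to an alkyne.

One group separates the two drawings: the methyl member has a methyl group on C1 of the nitrile oxide, and the trifluoromethyl member has a trifluoromethyl group on that same atom. C1 is itself a reacting atom, one that gains a bond, and the changed group stands directly on it. Each nitrile oxide is a chain of three atoms, C1, N8 and O9, drawn with a triple bond between C1 and N8, a positive charge on N8 and a negative charge on O9. The partner in both members is one terminal alkyne, with a hydrogen on C5 and a methoxymethyl group on C6. Two bonds form in each reaction: C1-C6 joins the nitrile oxide carbon to the substituted alkyne carbon, and O9-C5 joins the oxygen to the alkyne carbon that bears hydrogen. No bond breaks in the drawing; the triple bonds C1-N8 and C6-C5 become the double bonds of the ring. Each product is an isoxazole, a five-membered ring of C1, N8, O9, C5 and C6, which keeps the methoxymethyl group on C6 and the hydrogen on C5. The methyl member's product has a methyl group on C1, and the trifluoromethyl member's product has a trifluoromethyl group there.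

The two barriers have the same kind of zero: the separated molecules; the level B3LYP-D3(BJ)/def2-SVP and the gas phase apply to every barrier here; gaps of 1.0 kcal/mol or less are left uncalled; both kinds of energy are computed on one set of geometries, optimised at B3LYP-D3(BJ)/def2-SVP, with the harmonic frequencies from there; the zero-point-corrected energy is the electronic energy plus the zero-point energy of the harmonic vibrations.

In electronic energy, the methyl member has a barrier of 9.0 kcal/mol and the trifluoromethyl member one of 7.7 kcal/mol, a gap of 1.3 kcal/mol with the trifluoromethyl member as the lower.

For the methyl member the barrier in the zero-point-corrected energy is 10.1 kcal/mol, for the trifluoromethyl member it is 8.3 kcal/mol: the two lie 1.8 kcal/mol apart, and the trifluoromethyl member has the lower barrier.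

Between electronic energy and the zero-point-corrected energy the two barriers move by +1.1 kcal/mol (the methyl member) and +0.6 kcal/mol (the trifluoromethyl member); the gap, the trifluoromethyl member's barrier less the methyl member's, goes from -1.3 kcal/mol to -1.8 kcal/mol: a move of 0.5 kcal/mol.

With 101 pairs of 82 reactions of this class counted, the median size of a barrier's move is 0.6 kcal/mol, that of a gap's move 0.2 kcal/mol; 0.4 kcal/mol or less is the move of eight gaps in ten; where the gap is called in electronic energy, in 51 pairs, the order holds in the zero-point-corrected energy in 49, turns in none and is too close to call in 2; this pair is among those counted.

When a further pair of the class is taken up, the estimate of the gap in the zero-point-corrected energy is the gap in electronic energy, to within 0.4 kcal/mol in eight cases of ten; a barrier by itself moves by 0.6 kcal/mol in the median, at least twice as far as a gap (0.2 kcal/mol); the 0.4 kcal/mol comes from the spread of the gaps' moves and says nothing of the error of the harmonic treatment.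

For this pair the gap's move is 0.5 kcal/mol: beyond the 0.4 kcal/mol that covers eight cases of ten; the trifluoromethyl member has the lower barrier in electronic energy and in the zero-point-corrected energy alike: the order holds.

How often such an estimate holds was counted on some computed cases of the class; for further cases it may hold less often.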